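The step as drawn, `C1(=O)[C@@H](CCc2c(O)c(NC=O)[c:4]c(c2OC)OC[CH:8]=[CH2:9])CCc2c1c(O)cc(c2Cl)O>>Oc1c(NC=O)[c:4]2[CH2:9][CH:8]COc2c(c1CC[C@H]1CCc2c(c(cc(c2C1=O)O)O)Cl)OC`, places the radical centre on C4, a ring carbon flanked by the carbon bearing the formylamino group and the carbon bearing the allyl ether oxygen. That oxygen is joined through a methylene group to C8, the inner alkene carbon, and C9 is the terminal methylene of the same alkene. The other ring positions carry a methoxy group, a two-carbon chain to a chlorinated bicyclic ketone, and a hydroxyl group. The reaction is a six-membered ring closure by an aryl radical on an allyl group. C9-C4 is the one bond that forms, and C9-C8 becomes single; in the product the unpaired electron is drawn on C8. Two questions open up. How close have C9 and C4 come at the saddle point? How far has C9-C8 stretched there? The alkene carries C9-C8 measuring 1.32 Å at the start of the path. Against this, the calculation places a C9-C4 distance of 2.36 Å in the transition structure, alongside a C9-C8 distance of 1.34 Å at the saddle point. The closed ring has C9-C4 at 1.51 Å in the path's last minimum and a C9-C8 distance of 1.48 Å in the path's last minimum. For the energies, gas-phase electronic energy is meant, measured from the path's first minimum. Energies and geometries are those of OrbMol v2, which is a neural network potential. How high is the barrier to this closure? The calculation yields a 5.1 kcal/mol barrier. And what separates reactant and product in energy? The step comes out with a -39.3 kcal/mol reaction energy, from start to end of the path. The path started from one initial conformer. The potential aims to copy ωB97M-V in def2-TZVPD.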